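How high is the barrier of this step, when one saddle point seems to carry so many numbers?

Let us start from the drawing: `CC/[CH:7]=[N+:3](/C)[O-:9].CO[CH:4]=[CH2:8]>>CC[C@H:7]1[N:3](C)[O:9][C@@H:4](OC)[CH2:8]1`. In the left-hand molecule C7 carries an ethyl group and one hydrogen, and it is double-bonded to N3. N3 carries a methyl group and O9, with a positive formal charge on N3 and a negative one on O9. In the alkene, C4 carries a methoxy group and C8 is a methylene end. As drawn, from left to right, this step is a 1,3-dipolar cycloaddition of a nitrone to an alkene. Two bonds form, C7-C8 and O9-C4. C7-N3 and C8-C4 each drop to a single bond, and the product holds a ring of five atoms: C7, N3, O9, C4 and C8.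

Before any number, take what a reader of the structures alone might say. The forecaster expected the methoxy group on C4 to ease the climb compared with a plain alkene. It reasoned that the highest occupied orbital of the alkene would interact with the lowest unoccupied orbital of the dipole. The addition should still be moderately demanding. For the energy of reaction, the forecaster reasoned that two pi bonds would give way to two sigma bonds. The new ring should carry hardly any tension. The forecaster thought that the weak nitrogen-oxygen bond and the lost stabilisation of the dipole would temper the gain.

Now to the climb itself. Unless something else is named, an energy here is an electronic energy at ωB97M-V/def2-TZVP on geometries from B3LYP-D3(BJ)/def2-SVP in the gas phase and a barrier is counted from the separated molecules. The saddle point stands at a barrier that comes to 12.6 kcal/mol in electronic energy above the separated molecules at ωB97M-V/def2-TZVP//B3LYP-D3(BJ)/def2-SVP in the gas phase. The blind forecast of 14.5 kcal/mol for the barrier in electronic energy above the separated molecules at ωB97M-V/def2-TZVP//B3LYP-D3(BJ)/def2-SVP in the gas phase was 1.9 kcal/mol too high, which counts as a hit.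

That is one number of several for the same saddle point. The next kind of energy shows a barrier that comes to 13.7 kcal/mol in electronic energy with zero-point energy above the separated molecules at ωB97M-V/def2-TZVP//B3LYP-D3(BJ)/def2-SVP in the gas phase. The enthalpy of activation is the energy of the transition state over the starting point once zero-point and thermal energy are added to the electronic energy. Here the calculation arrives at a barrier that comes to 13.1 kcal/mol in enthalpy above the separated molecules at ωB97M-V/def2-TZVP//B3LYP-D3(BJ)/def2-SVP in the gas phase. Free energy then brings a barrier that comes to 26.5 kcal/mol in free energy (harmonic, 1 atm) above the separated molecules at ωB97M-V/def2-TZVP//B3LYP-D3(BJ)/def2-SVP in the gas phase. Treating the low modes differently leads to a barrier that comes to 26.8 kcal/mol in free energy (low modes after Grimme, 1 atm) above the separated molecules at ωB97M-V/def2-TZVP//B3LYP-D3(BJ)/def2-SVP in the gas phase. Changing the standard state as well leads to a barrier that comes to 24.9 kcal/mol in free energy (low modes after Grimme, 1 M) above the separated molecules at ωB97M-V/def2-TZVP//B3LYP-D3(BJ)/def2-SVP in the gas phase.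

Next, ask where the count begins. The two partners also form a complex at the reactant end of the path, and that minimum is a starting point of its own. Counted from there, the step has a barrier that comes to 17.1 kcal/mol in electronic energy above the complex of the two partners at ωB97M-V/def2-TZVP//B3LYP-D3(BJ)/def2-SVP in the gas phase. The same zero in free energy gives a barrier that comes to 19.8 kcal/mol in free energy (low modes after Grimme, 1 M) above the complex of the two partners at ωB97M-V/def2-TZVP//B3LYP-D3(BJ)/def2-SVP in the gas phase. Counted from the complex of the two partners the barrier in electronic energy at B3LYP-D3(BJ)/def2-SVP in the gas phase is 6.6 kcal/mol higher than counted from the separated molecules. Keep basis-set superposition in mind: with a double-zeta basis, partners that sit close use each other's basis functions, so the complex and the saddle point both come out a few kcal/mol too low relative to the separated molecules.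

Last, look at where the step leads. The two sides show a reaction energy that comes to -35.5 kcal/mol in electronic energy between the separate, relaxed molecules of the two sides at ωB97M-V/def2-TZVP//B3LYP-D3(BJ)/def2-SVP in the gas phase. The blind forecast of -28.0 kcal/mol for the reaction energy in electronic energy between the separate, relaxed molecules of the two sides at ωB97M-V/def2-TZVP//B3LYP-D3(BJ)/def2-SVP in the gas phase was 7.5 kcal/mol too high. The path has a reaction energy that comes to -31.0 kcal/mol in electronic energy between the minima at the two ends of the path at ωB97M-V/def2-TZVP//B3LYP-D3(BJ)/def2-SVP in the gas phase. Its ends also carry a reaction energy that comes to -25.9 kcal/mol in electronic energy between the minima at the two ends of the path at B3LYP-D3(BJ)/def2-SVP in the gas phase.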